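`C/[C:9](=[CH:3]/[C:2](C(F)(F)F)=[O:5])[O:7][C:1](=O)c1ccc(C#N)cc1`

Start with what is drawn. C1 is the carbonyl carbon of an ester, and it carries a benzene ring with a cyano group para to it. That ester sits on O7. O7 is bonded to C9, which also carries a methyl group and is double-bonded to C3. C3 is joined to C2, and C2 carries a trifluoromethyl group and the ketone oxygen O5. So the ketone starts next to the trifluoromethyl group, and the ester oxygen starts next to the methyl group.

The reaction as drawn is `C/[C:9](=[CH:3]/[C:2](C(F)(F)F)=[O:5])[O:7][C:1](=O)c1ccc(C#N)cc1>>C[C:9](/[CH:3]=[C:2](/C(F)(F)F)[O:5][C:1](=O)c1ccc(C#N)cc1)=[O:7]`. As drawn, from left to right, this step is a 1,5-shift of an acyl group between the two oxygens of an enol ester of a 1,3-dicarbonyl compound. O5-C1 forms and O7-C1 breaks. Nothing leaves the molecule, and the two sides hold the same atoms. On the drawn structures, C9-O7 rises to a double bond and O5-C2 drops to a single bond. C2-C3 rises to a double bond and C3-C9 drops to a single bond.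

From these structures one would expect two groups to pull in opposite directions. The forecaster reasoned that the cyano group would make C1 a better electrophile, and that the trifluoromethyl group would make O5 a weaker attacker. It reasoned that C1 would be the most polarizable site (a mistake, as an ester carbonyl carbon is electron-poor and not especially polarizable) and that the chain would keep O5 in place, so O5-C1 should change before O7-C1. The forecaster judged that a symmetric cyclic shift would have a central transition state. It reasoned that such a shift would pass over a single saddle with no tetrahedral intermediate, so the path should run in one stage. The forecaster reasoned that the two groups would partly offset each other in the barrier, and it guessed a figure on that ground.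

Now to the calculation. In what follows, energies are given in electronic energy at B3LYP-D3(BJ)/def2-SVP in the gas phase, unless something else is named, and a barrier is counted from the minimum at the reactant end of the path. Also, charges are IAO charges and bond orders are Wiberg bond orders in the IAO basis.

Look at O5-C1 and O7-C1. 1% into the stretch of the path in which the bonds change, the electronic energy at B3LYP-D3(BJ)/def2-SVP in the gas phase stands at 3.8 kcal/mol above the minimum at the reactant end of the path; O5-C1 is 2.37 Å long (bond order 0.05), O7-C1 is 1.41 Å long (0.91). Next, the same two bonds, O5-C1 and O7-C1, at the top of the climb. 52% into that stretch the energy stands at 15.7 kcal/mol; O5-C1 is 1.77 Å long (bond order 0.45), O7-C1 is 1.77 Å long (0.45).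

Where does the transition state lie? The transition state lies at 52% of the stretch of the path in which the bonds change. The blind forecast that the transition state would be central holds: judged by how far the bond changes have come, the transition state is central.

How high is the climb? The calculation gives a barrier in electronic energy above the minimum at the reactant end of the path at B3LYP-D3(BJ)/def2-SVP in the gas phase that comes to 15.7 kcal/mol, beside a barrier in electronic energy above the minimum at the reactant end of the path at ωB97M-V/def2-TZVP//B3LYP-D3(BJ)/def2-SVP in the gas phase that comes to 17.6 kcal/mol. For the height, the blind forecast of 24.0 kcal/mol for the barrier in electronic energy above the minimum at the reactant end of the path at B3LYP-D3(BJ)/def2-SVP in the gas phase was 8.3 kcal/mol too high.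

Do O5-C1 and O7-C1 change together or one after the other? O5-C1 is half changed at 55% of the stretch of the path in which the bonds change, and O7-C1 is half changed at 50% of that stretch. The blind forecast that O5-C1 would change before O7-C1 along the path stays open: the calculation does not settle it. As for the shape of the path, the forecast that the path would run in one stage holds: the path has a single stage.

At 52% of the stretch of the path in which the bonds change the path is not yet at its end: the energy there lies 15.5 kcal/mol above the minimum at the product end of the path. The step has a reaction energy in electronic energy between the minima at the two ends of the path at B3LYP-D3(BJ)/def2-SVP in the gas phase that comes to 0.2 kcal/mol.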